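What stays the same on both sides of this step is the thiazole on palladium, with its urea arm, the furan-bearing methylene and the methylsulfonylphenyl group on the outer nitrogen, and the phosphine as well: `[Pd+:5](<-[OH:1][B-:2]1(OCCO1)[c:4]1ccc(F)cc1)([c:6]1cnc(NC(N(Cc2ccco2)c2ccc(cc2)S(=O)(=O)C)=O)s1)<-[P:3](C(C)C)(C(C)C)C(C)C>>[Pd:5]([c:4]1ccc(F)cc1)(<-[P:3](C(C)C)(C(C)C)C(C)C)([c:6]1sc(nc1)NC(N(c1ccc(S(=O)(=O)C)cc1)Cc1ccco1)=O)<-[OH:1][B:2]1OCCO1`.

The step is the transmetalation of an aryl boronate to palladium. The thiazole sits on Pd5 through its ring carbon C6, next to the ring sulfur, and the urea hangs from the carbon between sulfur and nitrogen. Pd5 carries triisopropylphosphine through P3. The remaining partner on Pd5 at the start is O1, a hydroxyl oxygen that also holds B2. B2 carries a ring built from ethylene glycol and, through C4, the para-fluorophenyl group, which is the traveller here. O1 stays on Pd5 across the step and keeps B2 with its glycol ring, and the charges on Pd5 and B2 are gone in the end drawing.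

The source of both geometries and energies is a neural network potential named OrbMol v2. The drawing leaves some things open. How far is C4 from Pd5 before anything happens? How far has C4 left B2 by the top of the barrier? Which groups face each other across Pd5 at that top?

Take the shape first. The bond Pd5-C4 is completed, and C4-B2 is lost. At the start C4 is bound to B2 and already reaches the fourth site on Pd5. In the starting form Pd5-C4 is 2.35 Å, at the top of the barrier 2.14 Å, in the final form 2.04 Å. C4-B2 is 1.64 Å in the starting form and 2.01 Å at the top of the barrier. At the top of the barrier C4 stands opposite P3, and O1 opposite C6. The angle P3-Pd5-C4 is 177° at the top of the barrier and 178° in the final form. The angle C6-Pd5-C4 reads 91° at the top of the barrier, against 105° in the starting form and 85° in the final form. At the top of the barrier Pd5-P3 stands at 2.31 Å; it is 2.25 Å in the starting form and 2.38 Å in the final form. Pd5-C6 keeps the value 1.97 Å from start to end.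

The potential approximates ωB97M-V in def2-TZVPD. Now for the energies. Counting starts at the first minimum, with gas-phase electronic energy, unless noted. The step needs a climb of 12.2 kcal/mol in electronic energy to the saddle point, and it has 10.7 kcal/mol as the free energy of activation at 298 K (Grimme's treatment of low modes). The barrier rests on one initial conformer. That leaves the balance of the whole move. End minus start is 0.1 kcal/mol in electronic energy, too little to call one the lower. In free energy at 298 K, end minus start is -0.6 kcal/mol. Read the whole note with its frame in mind. This is one step of the cycle, from a complex treated as already formed.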